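`COC(=O)[C:10]1=[C:5](OC(C)=O)[N:3](C)[C:1](=[O:2])[C:4]1=[O:8]`

A methyl group sits on N3, an acetoxy group on C5 and a methyl ester group on C10 in the reactant of `COC(=O)[C:10]1=[C:5](OC(C)=O)[N:3](C)[C:1](=[O:2])[C:4]1=[O:8]>>COC(=O)[C:10](/[C:5](OC(C)=O)=[N:3]/C)=[C:4]=[O:8].[C-:1]#[O+:2]`. As drawn, from left to right, this step is a loss of carbon monoxide from a pyrrole-2,3-dione to an imidoylketene. The ring of the reactant has five members: N3, C1, C4, C10 and C5. C1 and C4 are adjacent ring carbons, and each is a carbonyl carbon, with O2 on C1 and O8 on C4. N3 is bonded to C1 on one side and to C5 on the other; with the carbonyl group at C1, it is an amide nitrogen. C5 and C10 are joined by the one carbon-carbon double bond of the ring, and C10 is bonded to C4. C1 is bonded to three atoms, N3, C4 and O2, and two of these links are the bonds that break: N3-C1 and C1-C4. The ring opens between N3 and C4. C1 departs with O2 as carbon monoxide, and the C1-O2 bond rises to a triple bond. An open chain stands in place of the ring, running from N3 through C5 and C10 to C4. In this chain the N3-C5 bond rises to a double bond, and N3 keeps its methyl group. C5 keeps the acetoxy group, the C10-C5 bond drops to a single bond, and the C4-C10 bond rises to a double bond, with C10 still bearing the methyl ester group and C4 bearing O8 in the ketene unit. On geometries from B3LYP-D3(BJ)/def2-SVP throughout: electronic energies in the gas phase, with barriers from the reactant at its lowest located minimum. The barrier of this step: 39.2 kcal/mol at M06-2X/def2-TZVP; 39.7 kcal/mol at ωB97M-V/def2-TZVP; the move, +0.5 kcal/mol. That move has a median of +0.1 kcal/mol in its class (84 steps computed alike) and runs from -0.3 kcal/mol to +0.5 kcal/mol in eight of ten: this step lies at the upper edge of that span. The class's median move, +0.1 kcal/mol, is small: what counts on a next step of this class computed alike is the allowance: the barrier at M06-2X/def2-TZVP with the median added came within 0.4 kcal/mol of the barrier at ωB97M-V/def2-TZVP in eight of ten or more of these steps. For this step the sum is 39.3 kcal/mol and the barrier at ωB97M-V/def2-TZVP 39.7 kcal/mol: 0.4 kcal/mol apart, within the allowance.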